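The forecaster could see the structures, the bonds that change, the level and the medium; it could see no number of the calculation. The reaction as drawn is `CNc1nc(N2CCN(CC2)C)n[c:6](c1Cl)[Cl:3].[n-:8]1cccn1>>c1(nc(c(Cl)[c:6](-[n:8]2nccc2)n1)NC)N1CCN(C)CC1.[Cl-:3]`. In kind, the step is an attack of an anion on an aromatic carbon that carries a halogen. The substrate is a six-membered ring with two ring nitrogens, and that ring carries a methylamino group, a methylpiperazinyl group and two chlorines. C6 bears Cl3 and has a ring nitrogen as one neighbour and the carbon with the other chlorine as its second. The pyrazolide is a five-membered ring, and N8 carries its formal negative charge. C6-N8 forms and C6-Cl3 breaks, which releases chloride.

The forecaster reasoned that the ring nitrogen and the neighbouring chlorine would activate C6. It expected the methylamino and piperazinyl groups to push electron density into the ring and to make this ring a poorer acceptor. The forecaster reasoned that chloride would be a good leaving group and that the pyrazolide would be only a moderate nucleophile. The forecaster assumed that the ion and the molecule would be strongly bound to each other and that part of this binding would have to be given up to reach the attack geometry. The electron-rich ring should add further cost. From these costs the forecaster inferred a value for the barrier. The forecaster reasoned that C6-N8 would be well formed at the transition state and that it would remain clearly longer than in the product. It reasoned that C6-Cl3 would be stretched and that chloride would be leaving in one concerted event, with that departure incomplete.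

A neural network potential named OrbMol v2 yielded the energies and coordinates. Gas-phase free energy (1 atm, 298 K, Grimme's treatment of low modes) is meant, counted from the partners' complex, unless noted. For the step as a whole, the computation returns a -35.2 kcal/mol reaction energy between the minima at either end, where the products lie together as one complex. The attack itself comes with a barrier that comes to 12.6 kcal/mol. The blind guess of 14.0 kcal/mol for the barrier lies 1.4 kcal/mol over the calculated value. A single initial conformer underlies the barrier.

GFN2-xTB yielded the Wiberg bond orders and the charges. The pyrazolide has given up charge at the saddle point, and the substrate has taken up charge at the transition state. On the nitrogen side, the computed structures show a bond order of 0.38 for C6-N8 in the transition state. Their geometries have C6-N8 of length 1.42 Å in the path's last minimum and C6-N8 measuring 1.99 Å in the transition state. The guess of 1.86 Å for C6-N8 is 0.13 Å shorter than the calculated value. On the chlorine side stands a bond order of 0.92 for C6-Cl3. The optimised structures there have a C6-Cl3 distance of 1.74 Å in the path's first minimum and C6-Cl3 measuring 1.77 Å at the saddle point. The guess of 2.00 Å for C6-Cl3 is 0.23 Å longer than the calculated value. The potential was trained to match ωB97M-V/def2-TZVPD. A shift fitted to DFT on similar steps lowered the energy of the saddle point by three tenths of a kcal/mol.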